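The forecaster's first thought on seeing `C[C:6]#[N:4]` and `N[NH:8][CH:2]=O` was that the formyl group would have to hop from one nitrogen to another across the cyano group. The drawn structures say what must happen. C6-N8 forms, N4-C2 forms, and N8-C2 breaks. No hydrogen moves in this step. The product is `C/[C:6](=[N:4]/[CH:2]=O)[NH:8]N`, with the formyl group now on N4 and the hydrazine nitrogen N8 on C6. The reacting atoms C6, N4, C2 and N8 have to come round into a ring of four atoms at the transition state.

From that ring the forecaster reasoned toward the barrier. It reasoned that an exchange of this type should be costly, since two new contacts would have to develop while a strong multiple bond and a stabilised amide-type bond were weakened in one motion. The forecaster judged N8 to be a reasonable nucleophile and C6 a fair electrophile. It thought that N4 would be a poor nucleophile toward the formyl carbon, and it expected the methyl group on C6 to count slightly against attack there. The forecaster concluded that the barrier would be high.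

Then came the geometry. The forecaster expected the attack of N8 on C6 to lead the process, so that the new bond should be advanced at the saddle point yet still longer than an ordinary single bond. It reasoned that the formyl carbon would have to be almost released by N8 before N4 could capture it, so the breaking bond should be stretched a good deal. With one bond thought to be largely made and the other largely broken, the forecaster pictured a central transition state.

Now to the calculation, starting with names: partner A is `C[C:6]#[N:4]`, which bears N4 and C6, and partner B is `N[NH:8][CH:2]=O`, which bears C2 and N8. The optimised saddle point closes the ring of four atoms and has a single imaginary frequency of 536i cm-1. The path has a single stage.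

The new bond from the hydrazine nitrogen comes up for inspection at once. The saddle point shows a C6-N8 distance of 1.69 Å at the transition state, against a C6-N8 distance of 1.35 Å at the product end of the path. The blind forecast of 1.65 Å for C6-N8 at the transition state was 0.04 Å too short, which counts as a hit.

Next is the bond that lets the formyl group go. It starts from an N8-C2 distance of 1.36 Å at the reactant end of the path, and the saddle point has an N8-C2 distance of 1.59 Å at the transition state. On this length, the forecast of 1.95 Å for N8-C2 was 0.36 Å too long. The other side of the formyl carbon completes the geometry: N8-C2 at the transition state, 1.59 Å, is shorter than N4-C2, 2.03 Å. As for the timing of these two, along the path N8-C2 and N4-C2 change together.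

What does it cost to get there? A word on conventions is needed here: barriers are counted from the separated molecules; unless something else is named they are given in electronic energy, in the gas phase, at ωB97M-V/def2-TZVP//B3LYP-D3(BJ)/def2-SVP. Splitting the climb into its parts, the 15.8 kcal/mol of electronic energy to distort partner A, the 25.3 kcal/mol of electronic energy to distort partner B and the electronic interaction energy of 8.4 kcal/mol between them add up to the barrier of 49.5 kcal/mol in electronic energy above the separated molecules at B3LYP-D3(BJ)/def2-SVP in the gas phase. Between the two molecules, the electronic distortion energy of partner A at B3LYP-D3(BJ)/def2-SVP in the gas phase, 15.8 kcal/mol, is smaller than that of partner B, 25.3 kcal/mol. Turning to the methods, with the saddle point and the minima on both sides kept as optimised at B3LYP-D3(BJ)/def2-SVP, the barrier in electronic energy above the separated molecules in the gas phase comes to 49.5 kcal/mol at B3LYP-D3(BJ)/def2-SVP, 54.1 kcal/mol at M06-2X/def2-TZVP and 53.1 kcal/mol at ωB97M-V/def2-TZVP. The value that counts for the comparison is a barrier in electronic energy above the separated molecules at ωB97M-V/def2-TZVP//B3LYP-D3(BJ)/def2-SVP in the gas phase that comes to 53.1 kcal/mol. Against that number, the blind forecast of 43.0 kcal/mol for the barrier in electronic energy above the separated molecules at ωB97M-V/def2-TZVP//B3LYP-D3(BJ)/def2-SVP in the gas phase was 10.1 kcal/mol too low.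

What remains is how far the bonds have come when the top is reached. For this, charges are IAO charges and bond orders are Wiberg bond orders in the IAO basis, at B3LYP-D3(BJ)/def2-SVP. Bond by bond, C6-N8 has covered 46% of the way to its product bond order at the transition state, N4-C2 has covered 28% of the way to its product bond order and N8-C2 has covered 40% of the way to its product bond order. The multiple bond of the cyano group appears as C6-N4 with a bond order of 2.21. Over the set, the three forming and breaking bonds have made 38% of their change in bond order on average. The calculation also assigns a synchronicity of 0.86 at the transition state. Regarding the place of the saddle point on the path, the blind forecast that the transition state would be central does not hold: this is an early transition state.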